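A ketone with a vinyl group on the carbon next to its carbonyl carbon stands on the left of `C=[CH:4][C@@H:6](C)[C:7](C)=O>>C=[C:4]=[CH:6]C.C[CH:7]=O`. The steps of one class all share one pattern of changing bonds between the same elements; in this step a carbon-hydrogen bond forms, a carbon-carbon bond breaks, a carbon-hydrogen bond breaks and a carbon-carbon single bond becomes a double bond; the members are steps that start from one molecule, taken from two public data sets and computed anew. In the steps of one class the same bonds change and the same ones share an atom; the members have at most 10 non-hydrogen atoms.

What sits at each reacting atom? C7 is the carbonyl carbon: it bears the oxygen, a methyl group and C6. C6 bears a methyl group, one hydrogen and C4, and it is drawn as a stereocentre. C4 is the inner carbon of the vinyl group, carrying H4 and a double bond to the terminal methylene carbon.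

Which bonds change? The hydrogen H4 passes from one end of the reacting chain to the other: C4-H4 breaks and C7-H4 forms. C6-C7 breaks, and this cuts the one molecule into two. C6-C4 rises to a double bond. At the saddle point, C4, H4, C7 and C6 form a ring of four atoms.

What is new in the products? The allene `C=[C:4]=[CH:6]C` has C4 as its central carbon, with double bonds to the methylene carbon and to C6, and C6 bears its methyl group and one hydrogen. In acetaldehyde, `C[CH:7]=O`, C7 bears the former H4 where it bore C6.

Counted from the minimum at the reactant end of the path: electronic energies, gas phase, geometries from B3LYP-D3(BJ)/def2-SVP throughout. Between B3LYP-D3(BJ)/def2-SVP and ωB97M-V/def2-TZVP this step's barrier moves by +2.8 kcal/mol: from 88.6 kcal/mol to 91.4 kcal/mol. Of its class 309 steps are computed alike: for them that move has a median of +2.7 kcal/mol, and eight of ten lie between +0.1 kcal/mol and +5.4 kcal/mol: this step lies inside that span. For a next step of this class computed alike, add the class's median to its barrier at B3LYP-D3(BJ)/def2-SVP and allow 2.7 kcal/mol either way for the barrier at ωB97M-V/def2-TZVP: it held in eight of ten or more of these steps. This step's own barriers, 88.6 kcal/mol at B3LYP-D3(BJ)/def2-SVP and 91.4 kcal/mol at ωB97M-V/def2-TZVP, differ by 2.8 kcal/mol; adding the median gives 91.3 kcal/mol and leaves 0.1 kcal/mol: within the allowance. This step belongs to the 309 steps counted.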